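How far along its path does the saddle point of the step `Fc1ccccc1[C:4]1=[CH:9][C@@H:3]2O[C@H:7]1[CH:5]=[CH:6]2>>Fc1ccccc1-[c:4]1[cH:9][cH:3]o[cH:7]1.[CH:6]#[CH:5]` lie, how does that go with the reaction energy, and does this step go with its class?

Two bonds have to be broken, C3-C6 and C7-C5, and every other bond that changes keeps its two atoms joined. As drawn, from left to right, this step is a retro-Diels-Alder loss of an alkyne from a 7-oxanorbornadiene to a furan.

The reactant is a bicyclic molecule with two bridgehead carbons, C3 and C7, each bearing one hydrogen. Three bridges link them: the oxygen atom alone, a two-carbon bridge of C9 and C4 with a double bond between them as drawn, and a two-carbon bridge of C5 and C6, also with a double bond as drawn. The six carbons of the two longer bridges and the bridgeheads form a six-membered ring, and the oxygen spans it, closing two five-membered rings.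

The molecule has one substituent, and it stands on C4: a fluorophenyl group, with the fluorine on the ring carbon next to the point of attachment. C9, C5 and C6 each bear one hydrogen. So the bridge that leaves is the unsubstituted one, and the fluorophenyl group stays on the bridge that remains. C4 is bonded directly to the bridgehead C7, whereas C9 lies between C4 and the bridgehead C3. The two breaking bonds therefore differ as drawn: C7-C5 starts at the bridgehead next to the substituted carbon, and C3-C6 starts at the bridgehead next to the carbon that bears hydrogen.

When C3-C6 and C7-C5 break, C5 and C6 leave as ethyne, in which C5-C6 is a triple bond. The remaining five-membered ring of C3, C9, C4, C7 and the oxygen becomes the furan. In this ring C3-C9 rises to a double bond, C4-C7 rises to a double bond, and C9-C4 drops to a single bond. The oxygen stays bonded to both C3 and C7, and the fluorophenyl group stays on C4, which is bonded to C7, the ring carbon next to the oxygen.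

A bond's progress is the share made of its change in Wiberg bond order from end to end of the path; the energies, electronic, in the gas phase, at B3LYP-D3(BJ)/def2-SVP, count from the minimum at the reactant end of the path. The step has a barrier of 36.6 kcal/mol and a reaction energy of +11.1 kcal/mol. The saddle point in numbers: C3-C6 2.24 Å (bond order 0.36) and C7-C5 2.07 Å (bond order 0.43). There the two breaking bonds have come 59% of their way on the mean; in its class, 90 steps computed alike, the median is 60% and eight of ten lie between 59% and 62%: this step lies at the lower edge of that span, within a point of its end. Of these steps the half with a reaction energy of +11.2 kcal/mol or under has its saddle points at a median of 60%, the other half at 61%: within a point of each other: in this class the two halves do not part; this step is of the less uphill half. Three classes computed alike, in the order of their median reaction energies, each with that median and with the median of how far the bonds have come at its saddle points: a Diels-Alder reaction with an alkyne as the dienophile, 78 steps: -54.9 kcal/mol, 29%; a 1,3-dipolar cycloaddition of a nitrone to an alkene, 415 steps: -20.9 kcal/mol, 39%; this step's class, 90 steps: +11.2 kcal/mol, 60%. Within 2 points of the median of this step's class: there lie eight of ten or more of its steps, and so much a next step of the class has to allow for.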